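`C[C@:8]1(c2ncco2)[CH:6]=[CH:4][O:1]1`

C8 carries a methyl group and an oxazole ring, the ring joined through the carbon that sits between its nitrogen and its oxygen. These are the only substituents on the molecule: C6 and C4 each carry one hydrogen, and O1 has nothing beyond its two ring bonds. The starting material is `C[C@:8]1(c2ncco2)[CH:6]=[CH:4][O:1]1`. Its small ring has four atoms, three carbons and one oxygen. Reading around it, C8 is bonded to O1 and to C6, C6 is double-bonded to C4, and C4 is bonded back to O1. C8 has four different things attached, the methyl group, the oxazole ring, O1 and C6, and it is the stereocentre of the drawing.

The reaction opens this ring. O1-C8 breaks, O1-C4 rises to a double bond, C6-C8 rises to a double bond, and C4-C6 drops to a single bond. The four atoms stay joined as an open chain, running O1, C4, C6, C8. The product is `C/[C:8](c1ncco1)=[CH:6]/[CH:4]=[O:1]`, an unsaturated aldehyde. C4 keeps its hydrogen and is now the aldehyde carbon, with O1 as its carbonyl oxygen. C6 keeps its hydrogen and stands in the middle of the chain. C8 sits at the end of the chain and still holds the methyl group and the oxazole ring, now on a doubly bonded carbon with no stereocentre left. The oxazole ring itself is drawn the same on both sides of the arrow. As drawn, the oxazole ring and C4 lie on the same side of the new double bond, and the methyl group lies on the side of the hydrogen on C6.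

30 reactions that we have computed ourselves make up a card of this reaction's class: each, as drawn, a four-electron ring opening of a 2H-oxete, each with a path that joins its two ends; all of them are computed here along the path that forms the new stereogenic double bond in the (Z) form, and have an aryl or hetaryl group as their varied group. A barrier counts from the minimum at the reactant end of the path; all energies are electronic, at ωB97M-V/def2-TZVP//B3LYP-D3(BJ)/def2-SVP in the gas phase. The card's median barrier is 29.4 kcal/mol, and eight of ten of its barriers lie between 26.4 kcal/mol and 31.3 kcal/mol. The card's test on itself: each member is left out in turn and given the median of the others; the mean absolute error is 1.8 kcal/mol, and 53% of the estimates lie within two kcal/mol. The card's estimate for this reaction, made without it, comes to 29.5 kcal/mol. The calculation gives a barrier of 25.5 kcal/mol. Against the card's middle eight tenths this barrier lies under the span's lower end. The estimate came out 4.0 kcal/mol too high, a miss larger than the card's mean error of 1.8 kcal/mol. At the saddle point, for O1-C8 the card's middle eight tenths run from 2.04 Å to 2.08 Å, the card's estimate is 2.06 Å, the calculated length 2.06 Å. The saddle point is central, judged by how far the bond changes have come.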